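What did the forecaster have on the board? It had the two structures, the bonds that change, the level and the medium; it had no number of the calculation. So we draw the two molecules and the ring they give.

As drawn, from left to right, this step is a [2+2] cycloaddition of two ketenes to a 4-alkylidene beta-lactone (the diketene type).

Partner A is `CC(C)=[C:8]=[O:4]`, which bears O4 and C8, and partner B is `CS[CH:6]=[C:3]=O`, which bears C3 and C6. Partner B has a methylthio group on C6, next to C3, and C3 carries its own oxygen. Partner A has O4 on C8, and C8 is double-bonded to the carbon with the two methyl groups. The product as drawn holds a four-membered ring of three carbons and one oxygen. The carbon with the two methyl groups stays double-bonded to the ring from outside. Two bonds form, C6-C8 and C3-O4, while C6-C3 drops to a single bond and C8-O4 drops to a single bond.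

From these drawings alone the forecaster reasoned that the sulfur lone pair would make C6 the nucleophilic end of partner B, but it mistook the cause: C6 is the nucleophilic end through donation from the ketene oxygen on C3, not from the sulfur. It reasoned that C8 should be the electrophilic site of partner A. The forecaster pictured C6 reaching for C8 as the dominant event. It expected O4 to gain negative charge in that approach and to swing toward C3 only afterwards. From that picture one would expect a short C6-C8 and a long C3-O4 at the transition state, with C3-O4 still largely unformed. The forecaster judged that the two methyl groups beside C8 and the closing ring would add to the barrier counted from the complex of the two partners. The forecaster concluded that the saddle point would be central overall, because one bond would be largely made while the other would be barely begun.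

Now we open the calculation and take one question at a time. About the path as a whole, the path has a single stage. We start at the forming carbon-carbon bond, where the optimised saddle point has C6-C8 measuring 2.02 Å at the transition state. The forecast of 1.90 Å for C6-C8 was 0.12 Å too short, which counts as a hit. The forming carbon-oxygen bond is next on the board, with C3-O4 measuring 2.12 Å. The forecast of 2.30 Å for C3-O4 was 0.18 Å too long. To see these lengths against the finished ring, we write beside them C6-C8 measuring 1.51 Å at the product end of the path and C3-O4 measuring 1.39 Å.

Lengths are one measure, and we want a second. By bond order is meant the Wiberg bond order in the IAO basis, by charge the IAO charge, at B3LYP-D3(BJ)/def2-SVP. At the saddle point we write C6-C8 with a bond order of 0.39 at the transition state and C3-O4 with a bond order of 0.21. Around the ring the board then holds C6-C3 with a bond order of 1.32 and C8-O4 with a bond order of 1.54. How far along have the new bonds come? C6-C8 has made 40% of its change in bond order, and C3-O4 has made 21% of its change in bond order. The two forming bonds have made 30% of their change in bond order on average, which comes with a synchronicity of 0.69 at the transition state. The blind forecast that the transition state would be central does not hold: the saddle point is early.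

Let us leave the geometry and go to the energetics, taking the orbitals on the way. Barriers are counted from the complex of the two partners; unless something else is named they are given in electronic energy, in the gas phase, at ωB97M-V/def2-TZVP//B3LYP-D3(BJ)/def2-SVP. We look across the partners at the two frontier pairs, where the gap from the HOMO of partner A to the LUMO of partner B at B3LYP-D3(BJ)/def2-SVP, 4.5 eV, is smaller than the gap from the HOMO of partner B to the LUMO of partner A at B3LYP-D3(BJ)/def2-SVP, 5.7 eV. Next we pull the saddle point apart into its two molecules and ask what each one costs in that shape. There, the electronic distortion energy of partner A at B3LYP-D3(BJ)/def2-SVP in the gas phase, 16.1 kcal/mol, and that of partner B, 15.3 kcal/mol, are about the same. The 16.1 kcal/mol of electronic energy to distort partner A, the 15.3 kcal/mol of electronic energy to distort partner B and the electronic interaction energy of -12.3 kcal/mol between them add up to the barrier of 19.1 kcal/mol in electronic energy above the separated molecules at B3LYP-D3(BJ)/def2-SVP in the gas phase. For the step as a whole, the calculation has a reaction energy in electronic energy between the minima at the two ends of the path at ωB97M-V/def2-TZVP//B3LYP-D3(BJ)/def2-SVP in the gas phase that comes to -29.5 kcal/mol. Then comes the question we have been heading for: how high is the saddle point? The step carries a barrier in electronic energy above the complex of the two partners at ωB97M-V/def2-TZVP//B3LYP-D3(BJ)/def2-SVP in the gas phase that comes to 26.3 kcal/mol. The blind forecast of 24.0 kcal/mol for the barrier in electronic energy above the complex of the two partners at ωB97M-V/def2-TZVP//B3LYP-D3(BJ)/def2-SVP in the gas phase was 2.3 kcal/mol too low.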